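Start with what stands on the reacting atoms in the drawing: `C[C:4](CC(F)F)([CH3:5])[N+:8](C)(C)[O-:1]>>C[C:4](CC(F)F)=[CH2:5].C[N:8](C)[OH:1]`. The step drawn here, read from left to right, is a Cope elimination. The reactant `C[C:4]([CH3:5])(CC(F)F)[N+:8](C)(C)[O-:1]` is an amine oxide. N8 carries a formal positive charge and O1, bonded to it, a formal negative charge; N8 also holds two methyl groups and C4. C4 bears no hydrogen: its four partners are N8, C5, a second methyl carbon and a methylene carbon, and that methylene leads on to a carbon bearing two fluorines and one hydrogen. C5 is a methyl carbon, and H5 is one of its three hydrogens. In the step, H5 leaves C5 and passes to O1: the H5-C5 bond breaks and the H5-O1 bond forms. The C4-N8 bond breaks as well. C5-C4 rises to a double bond, which gives the alkene `[CH2:5]=[C:4](C)CC(F)F`, with a methylene end at C5. The other product is the hydroxylamine `C[N:8](C)[OH:1]`: N8 holds O1 and two methyl groups, O1 bears the former H5, and neither atom carries a formal charge. The barriers told here are electronic energies, all at B3LYP-D3(BJ)/def2-SVP; a solvent model enters by single points alone, on the geometries optimised in the gas phase; as its zero a barrier has the reactant at its lowest located minimum. The barrier of this step is 16.9 kcal/mol in the gas phase, 18.9 kcal/mol in a conductor-like polarizable continuum model of toluene: a change of +2.0 kcal/mol. Taking the 86 counted steps of the class together, the same change of medium shifts the barrier by +2.4 kcal/mol in the median, and by +1.5 kcal/mol to +3.0 kcal/mol in eight of ten; this step belongs to those counted and lies within that span. With a further step of the class in view, to get the barrier in the conductor-like model of toluene, add 2.4 kcal/mol to the one in the gas phase, the margin being 0.9 kcal/mol (so far does the span reach from its median); what the margin covers is the shift's spread among the counted steps, not a model's error. Worked through for this step, 16.9 kcal/mol plus 2.4 kcal/mol equals 19.3 kcal/mol; in the conductor-like model of toluene the calculation finds 18.9 kcal/mol, a distance of 0.4 kcal/mol, inside the margin; had nothing been added, 2.0 kcal/mol would lie between the two. On the same geometries the more reliable ωB97M-V/def2-TZVP gives this step a gas-phase barrier of 26.8 kcal/mol.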